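`[CoH:4]<-1(<-[P:2](C)(C)C)(<-[C-:1]#[O+])(<-[CH2:6]=[CH:3]1CN([C@H]1c2ccccc2C(C1)=O)[C@@H]1c2c(CCC1)cccc2)<-[C-]#[O+]`

We begin with the organic partner, a terminal alkene held side-on on Co4 through C3 and C6, where C3 carries a methylene arm ending in a tertiary amine with an indanone group and a tetralin group on its nitrogen. Let us put the cobalt hydride and its alkyl product on the board: `[CoH:4]<-1(<-[P:2](C)(C)C)(<-[C-:1]#[O+])(<-[CH2:6]=[CH:3]1CN([C@H]1c2ccccc2C(C1)=O)[C@@H]1c2c(CCC1)cccc2)<-[C-]#[O+]>>[Co:4](<-[C-:1]#[O+])(<-[C-]#[O+])(<-[P:2](C)(C)C)[C@@H:3]([CH3:6])CN([C@H]1c2ccccc2C(C1)=O)[C@H]1CCCc2c1cccc2`

In kind, the step is an insertion of an alkene into a cobalt-hydrogen bond that gives the branched alkyl. In the starting complex Co4 carries trimethylphosphine and two carbon monoxide ligands. The source of both geometries and energies is the neural network potential OrbMol v2; OrbMol v2 approximates ωB97M-V/def2-TZVPD, and a small network trained at that level on like steps corrected geometries and energies alike. At the start the alkene is already lined up with the bond from Co4 to H4. On Co4, P2 starts opposite H4, and at the end it still stands opposite H4. C6-H4 forms, and Co4-H4 and Co4-C6 pass into an agostic contact. At the end H4 and C6 are held by Co4 in an agostic contact, which the drawing leaves out.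

The forecaster saw the drawing, the kind of step, the method and a note on the starting form, but no number. The forecaster read the start as a trigonal bipyramidal hydride and judged that little reorganisation was needed, with H4 sliding only a short way onto C6. It reasoned that the strongly donating phosphine made H4 more hydridic, while the carbon monoxide ligands withdrew density and made the alkene more electrophilic, and both effects suggested to it an easy transfer. It set against this the amine-bearing chain on C3, which it expected to crowd the metal and add some strain as the secondary alkyl formed. It expected an unsaturated alkyl at the end, perhaps eased by a weak agostic contact, and judged the exchange of bonds only moderately downhill, the secondary alkyl bond being weak. It pictured the saddle point as early to central, with Co4-H4 stretched only a little and C6-H4 still long.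

What does the hop cost us? The zero is the starting form, with gas-phase electronic energy. We find a climb of 1.4 kcal/mol to the saddle point. The barrier is that of one starting conformer. For the barrier the forecast came to 8.0 kcal/mol, 6.6 kcal/mol too high.

And where do we land? The end lies 2.1 kcal/mol below the start. We also write down a barrier of 3.5 kcal/mol for the way back. The forecast of -7.0 kcal/mol for end minus start ended up 4.9 kcal/mol too low. In one direction, forward or back, the barrier lies near the method's error. Zero-point energy is missing from the electronic energies, while a hydrogen moves in this step.

Now we follow the travelling hydrogen. Before the step Co4-H4 is 1.48 Å, at the transition state 1.49 Å, after the step 1.62 Å. For Co4-H4 in the transition state the forecast stood at 1.54 Å, 0.05 Å too long. C6-H4 passes from 1.66 Å at the transition state to 1.23 Å after the step. For C6-H4 in the transition structure the forecast stood at 1.68 Å, 0.02 Å too long. The angle Co4-H4-C6 measures 85° in the transition state. Before the step Co4-C6 is 2.19 Å, at the saddle point 2.12 Å, after the step 2.13 Å.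

The alkene carbons come next. Before the step C3-C6 is 1.36 Å, at the transition state 1.40 Å, after the step 1.47 Å, and at the transition state Co4-C3 is 2.09 Å, after the step 1.99 Å. On the metal, we turn to the remaining ligands. Co4-P2 is 2.20 Å before the step, 2.17 Å in the transition structure and 2.13 Å after the step, and Co4-C1 runs from 1.76 Å before the step to 1.78 Å in the transition state and to 1.81 Å after the step.

We add a few last notes to the board. All three points were computed with paired spins, as a singlet. Only this one step of the cycle was calculated. Forms with the ligands rearranged were not computed. No other reactive group of the molecule was tested.

Which carbon ends on cobalt was set by the drawing and not found by the calculation.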